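I start with the ring in which the bonds change, and I write the step out in full: `[CH2:3]=[S+:6][O-:1].C[C:9]#[C:8]c1cccc(C#N)c1>>C[C:9]1=[C:8](c2cccc(C#N)c2)[O:1][S:6][CH2:3]1`. At the saddle point the reacting atoms form a ring of five atoms. I walk round it: C3, S6, O1, C8, C9, and back to C3. The step drawn here, read from left to right, is a 1,3-dipolar cycloaddition of a sulfine (a thiocarbonyl oxide) to an alkyne.

Now the left side. C3 is a methylene carbon joined to S6, and S6 carries O1. S6 has a formal positive charge and O1 a formal negative one. The partner is an alkyne. C9 carries a methyl group. C8 carries the benzene ring with the cyano group. Two bonds form. C3-C9 is a new bond, and O1-C8 is a new bond. C3-S6 drops to a single bond. C8 and C9 stay joined, by a double bond in the product. The cyano group stays as drawn. The product ring, as drawn, has five atoms.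

That much I can read off the drawing. Three questions stay open. How high is the barrier? What do other levels give for the same structures? How far do those numbers stand from the first one?

I settle the starting point. The saddle point and the minima on both sides were optimised at B3LYP-D3(BJ)/def2-SVP, and I begin with that level. Unless something else is named, an energy here is an electronic energy at B3LYP-D3(BJ)/def2-SVP in the gas phase, and a barrier is counted from the separated molecules. In the calculation, this step has a barrier in electronic energy above the separated molecules at B3LYP-D3(BJ)/def2-SVP in the gas phase that comes to 12.6 kcal/mol. The step as a whole carries a -61.4 kcal/mol reaction energy in electronic energy between the separate, relaxed molecules of the two sides at B3LYP-D3(BJ)/def2-SVP in the gas phase.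

I keep those structures and take a single point on them. Here the step has a barrier in electronic energy above the separated molecules at M06-2X/6-31G(d)//B3LYP-D3(BJ)/def2-SVP in the gas phase that comes to 17.4 kcal/mol. The two sides are separated by a -66.1 kcal/mol reaction energy in electronic energy between the separate, relaxed molecules of the two sides at M06-2X/6-31G(d)//B3LYP-D3(BJ)/def2-SVP in the gas phase. I write down the shift: set against B3LYP-D3(BJ)/def2-SVP, M06-2X/6-31G(d)//B3LYP-D3(BJ)/def2-SVP raises the barrier, counted from the separated molecules, by 4.8 kcal/mol, both in electronic energy in the gas phase.

One name remains, again as a single point on the same structures. Now the step has a barrier in electronic energy above the separated molecules at ωB97M-V/def2-TZVP//B3LYP-D3(BJ)/def2-SVP in the gas phase that comes to 23.4 kcal/mol. For the two sides I note a -49.4 kcal/mol reaction energy in electronic energy between the separate, relaxed molecules of the two sides at ωB97M-V/def2-TZVP//B3LYP-D3(BJ)/def2-SVP in the gas phase. I write down this shift too: set against B3LYP-D3(BJ)/def2-SVP, ωB97M-V/def2-TZVP//B3LYP-D3(BJ)/def2-SVP raises the barrier, counted from the separated molecules, by 10.8 kcal/mol, both in electronic energy in the gas phase.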